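Let us begin with what the forecaster could see: the two structures, the bonds that change, the level and the medium. It could see no number from the calculation. We put the step on the board: `N[n:2]1[cH:1][cH:8][c:5]([NH2:7])[n:11][c:6]1=O>>[H]/[N:7]=[C:5](\[N:11]=[C:6]=O)[CH2:8]/[CH:1]=[N:2]/N`.

We read the reactant, `[NH2:7][c:5]1[cH:8][cH:1][n:2](N)[c:6](=O)[n:11]1`, as a six-membered ring of N2, C1, C8, C5, N11 and C6. N2 carries an amino group, C5 carries the amino nitrogen N7 with H7 on it, and C6 carries the carbonyl oxygen. The product, `[H]/[N:7]=[C:5](/[CH2:8]/[CH:1]=[N:2]/N)[N:11]=[C:6]=O`, is an open chain. Two bonds break, N2-C6 and N7-H7, and one forms, C8-H7. C8 is now a methylene carbon between C5 and C1. C5-N7 rises to a double bond, and N2-C1 rises to a double bond as well. C6-N11 also rises to a double bond, which leaves C6 doubly bonded to N11 and to oxygen. C5-N11 and C1-C8 each drop to a single bond.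

The forecaster pictured ring fragmentation and hydrogen migration as one concerted event. It reasoned that a well-delocalised ring would lose its stabilisation on opening, and that the open chain could not recover it. It expected the hydrogen shift across C5 to be awkward, with poor orbital overlap. The forecaster argued that the shift would also pull the nitrogen lone pair out of conjugation just when the opening ring would need it. It expected these effects to push the barrier up.

The geometry came next in its reasoning. The forecaster assumed that the ring would have to open considerably before the hydrogen could reach C8. N2-C6 should therefore be extensively stretched at the transition state. N7-H7 should be lengthened, and the hydrogen should still stand closer to nitrogen than to carbon. The forecaster concluded that the transition state would be late, given the cost of the step and the degree of bond rupture.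

Now we open the calculation. What follows is electronic energy at ωB97M-V/def2-TZVP on geometries from B3LYP-D3(BJ)/def2-SVP in the gas phase wherever nothing else is named, with each barrier counted from the minimum at the reactant end of the path. How high is the step? For this ring opening the calculation gives a barrier of 78.3 kcal/mol in electronic energy above the minimum at the reactant end of the path at ωB97M-V/def2-TZVP//B3LYP-D3(BJ)/def2-SVP in the gas phase. The blind forecast of 68.0 kcal/mol for the barrier in electronic energy above the minimum at the reactant end of the path at ωB97M-V/def2-TZVP//B3LYP-D3(BJ)/def2-SVP in the gas phase was 10.3 kcal/mol too low. The overall step carries a reaction energy of 29.6 kcal/mol in electronic energy between the minima at the two ends of the path at ωB97M-V/def2-TZVP//B3LYP-D3(BJ)/def2-SVP in the gas phase.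

Let us go to the geometry, beginning with the bond that loses its hydrogen. The optimised structures have N7-H7 at 1.01 Å at the reactant end of the path and N7-H7 at 1.42 Å at the transition state. The forecast of 1.35 Å for N7-H7 was 0.07 Å too short, which counts as a hit. What about the ring bond to the carbonyl carbon? Here we write down N2-C6 at 1.44 Å at the reactant end of the path and N2-C6 at 1.55 Å at the transition state. The forecast of 2.05 Å for N2-C6 was 0.50 Å too long. On the receiving carbon we pair C8-H7 at 1.38 Å with C8-H7 at 1.10 Å at the product end of the path.

Lengths alone leave the electrons out, so we add a second column to the board. Bond orders are Wiberg bond orders in the IAO basis and charges are IAO charges, at B3LYP-D3(BJ)/def2-SVP. The three bonds that form or break show C8-H7 with a bond order of 0.45 at the transition state, N7-H7 with a bond order of 0.37 and N2-C6 with a bond order of 0.80. Around the heavy-atom skeleton we find C5-N7 with a bond order of 1.55, N2-C1 with a bond order of 1.48 and C6-N11 with a bond order of 1.35. Beside them stand C5-N11 with a bond order of 1.33 and C1-C8 with a bond order of 1.30.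

What of the charges on the atoms that trade the hydrogen? The migrating atom has 0.27 e on H7 at the reactant end of the path and 0.27 e on H7 at the transition state. The nitrogen it leaves has -0.45 e on N7 at the reactant end of the path and -0.49 e on N7 at the transition state. The carbon that receives it has -0.28 e on C8 at the reactant end of the path and -0.39 e on C8 at the transition state.

Now the sequence of events. Along the path N7-H7 and C8-H7 change together, and along the path N7-H7 changes before N2-C6. The path runs in two stages through a single transition state, with no minimum between them.

How far has each bond come at the top of the climb? N7-H7 stands at 59% of its change in bond order at the transition state, and C8-H7 stands at 48% of its change in bond order. N2-C6 stands at 18% of its change in bond order. The forecaster's guess that the ring would open considerably before the hydrogen reached C8 does not hold. On average the three forming and breaking bonds stand at 42% of their change in bond order, with a synchronicity of 0.72 at the transition state. The blind forecast that the transition state would be late does not hold: this is a central transition state.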